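Let us put the step on the board: `c1ccc([C:9]#[N+:2][S-:6])cc1.c1coc([CH:1]=[CH2:5])n1>>c1ccc([C:9]2=[N:2][S:6][CH2:5][C@H:1]2c2ncco2)cc1`.

We have two bonds to make, C9-C1 and S6-C5, and no bond in the drawing breaks. C1-C5 drops to a single bond. C9-N2, drawn triple on the left, stands double on the right. C9 carries the phenyl ring, C1 carries the oxazole ring, and C5 is the methylene end of the vinyl group. The product holds a new five-membered ring, with sulfur bonded to nitrogen. The step drawn here, read from left to right, is a 1,3-dipolar cycloaddition of a nitrile sulfide to an alkene.

We locate the saddle point and the minima on both sides at B3LYP-D3(BJ)/def2-SVP, in the gas phase. Every other level in this discussion is a single point on those geometries. Two questions stand on the board. What does the barrier come to at each level? How far does each number lie from the one at the geometry's own level?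

To fix our convention, unless something else is named, barriers are counted from the separated molecules and given in electronic energy, in the gas phase, at B3LYP-D3(BJ)/def2-SVP. With that, the saddle point carries a barrier that comes to 2.7 kcal/mol in electronic energy above the separated molecules at B3LYP-D3(BJ)/def2-SVP in the gas phase. Keeping the same geometries, we change the basis set and write down a barrier that comes to 5.8 kcal/mol in electronic energy above the separated molecules at B3LYP-D3(BJ)/def2-TZVP//B3LYP-D3(BJ)/def2-SVP in the gas phase. The next line on the board holds a barrier that comes to 12.8 kcal/mol in electronic energy above the separated molecules at B3LYP/6-31G(d)//B3LYP-D3(BJ)/def2-SVP in the gas phase. We turn to another name, and the calculation offers a barrier that comes to 7.5 kcal/mol in electronic energy above the separated molecules at M06-2X/6-311+G(d,p)//B3LYP-D3(BJ)/def2-SVP in the gas phase. For the last name we write two lines: a barrier that comes to 5.9 kcal/mol in electronic energy above the separated molecules at ωB97X-D/def2-SVP//B3LYP-D3(BJ)/def2-SVP in the gas phase, and then a barrier that comes to 8.1 kcal/mol in electronic energy above the separated molecules at ωB97X-D/6-311+G(d,p)//B3LYP-D3(BJ)/def2-SVP in the gas phase.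

Now the other end of the path: what lies between the separated molecules and the product? In the same order of levels, we start with a reaction energy that comes to -39.9 kcal/mol in electronic energy between the separate, relaxed molecules of the two sides at B3LYP-D3(BJ)/def2-SVP in the gas phase. Beside it we write a reaction energy that comes to -36.3 kcal/mol in electronic energy between the separate, relaxed molecules of the two sides at B3LYP-D3(BJ)/def2-TZVP//B3LYP-D3(BJ)/def2-SVP in the gas phase, and then a reaction energy that comes to -30.9 kcal/mol in electronic energy between the separate, relaxed molecules of the two sides at B3LYP/6-31G(d)//B3LYP-D3(BJ)/def2-SVP in the gas phase. The next entry is a reaction energy that comes to -43.9 kcal/mol in electronic energy between the separate, relaxed molecules of the two sides at M06-2X/6-311+G(d,p)//B3LYP-D3(BJ)/def2-SVP in the gas phase. The remaining two lines hold a reaction energy that comes to -48.0 kcal/mol in electronic energy between the separate, relaxed molecules of the two sides at ωB97X-D/def2-SVP//B3LYP-D3(BJ)/def2-SVP in the gas phase and a reaction energy that comes to -45.7 kcal/mol in electronic energy between the separate, relaxed molecules of the two sides at ωB97X-D/6-311+G(d,p)//B3LYP-D3(BJ)/def2-SVP in the gas phase.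

Back to the second question, with the barriers set against the geometry's own level, one at a time. We begin with the change of basis set: from B3LYP-D3(BJ)/def2-SVP to B3LYP-D3(BJ)/def2-TZVP//B3LYP-D3(BJ)/def2-SVP the barrier, counted from the separated molecules, rises by 3.1 kcal/mol; both barriers are in electronic energy in the gas phase. On the next line, from B3LYP-D3(BJ)/def2-SVP to B3LYP/6-31G(d)//B3LYP-D3(BJ)/def2-SVP the barrier, counted from the separated molecules, rises by 10.1 kcal/mol; both barriers are in electronic energy in the gas phase. Turning to the next name, from B3LYP-D3(BJ)/def2-SVP to M06-2X/6-311+G(d,p)//B3LYP-D3(BJ)/def2-SVP the barrier, counted from the separated molecules, rises by 4.8 kcal/mol; both barriers are in electronic energy in the gas phase. Then, on the same reckoning, from B3LYP-D3(BJ)/def2-SVP to ωB97X-D/def2-SVP//B3LYP-D3(BJ)/def2-SVP the barrier, counted from the separated molecules, rises by 3.2 kcal/mol; both barriers are in electronic energy in the gas phase. And to close the board, from B3LYP-D3(BJ)/def2-SVP to ωB97X-D/6-311+G(d,p)//B3LYP-D3(BJ)/def2-SVP the barrier, counted from the separated molecules, rises by 5.4 kcal/mol; both barriers are in electronic energy in the gas phase.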